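`COC(=O)[C:1]#[N+:5][S-:2].c1coc([C:8]2=[CH:6]CCC2)n1`

The bonds to be made are C1-C6 and S2-C8, and the step as drawn is `COC(=O)[C:1]#[N+:5][S-:2].c1coc([C:8]2=[CH:6]CCC2)n1>>COC(=O)[C:1]1=[N:5][S:2][C@:8]2(c3ncco3)CCC[C@H:6]12`. The step drawn here, read from left to right, is a 1,3-dipolar cycloaddition of a nitrile sulfide to an alkene. The nitrile sulfide `COC(=O)[C:1]#[N+:5][S-:2]` is a chain of three atoms, C1, N5 and S2: C1 is triply bonded to N5, N5 bears a formal positive charge, and the terminal S2 bears a formal negative charge. A methyl ester group stands on C1. The alkene `[CH:6]1=[C:8](c2ncco2)CCC1` is a cyclopentene whose double bond joins the ring carbons C6 and C8. C6 carries one hydrogen, and C8 carries an oxazole ring, attached through the ring carbon that lies between its oxygen and its nitrogen. The new bond C1-C6 joins the ester-bearing carbon to the hydrogen-bearing alkene carbon, and the new bond S2-C8 joins the sulfur to the oxazole-bearing alkene carbon. No connection between two atoms is lost: C1-N5 is triple on the left and double on the right, and C6-C8 drops to a single bond. The product `COC(=O)[C:1]1=[N:5][S:2][C@:8]2(c3ncco3)CCC[C@H:6]12` is a neutral fused bicycle of two five-membered rings. The new ring runs through C1, N5, S2, C8 and C6, and it shares C6-C8 with the carbocycle of the former alkene. In the product, the neighbours of C8 are S2, C6, a ring methylene carbon and the oxazole carbon; those of C6 are C1, C8, a ring methylene carbon and one hydrogen. Both are stereocentres, each drawn with a defined configuration. Both levels are run on one set of geometries, from B3LYP-D3(BJ)/def2-SVP; the comparison is of electronic energies in the gas phase; a reaction energy is the difference between the separate, relaxed molecules of the two sides. This step's reaction energy reads -46.9 kcal/mol at B3LYP-D3(BJ)/def2-SVP and -56.7 kcal/mol at ωB97M-V/def2-TZVP, a shift of -9.8 kcal/mol. Among the 792 steps counted for this class, the shift has its median at -7.6 kcal/mol; -9.4 kcal/mol to -6.3 kcal/mol holds eight of ten; this step, one of those counted, lies under that span. On a further step of the class, take 7.6 kcal/mol off the value at B3LYP-D3(BJ)/def2-SVP, and the result estimates its reaction energy at ωB97M-V/def2-TZVP, allowing 1.8 kcal/mol, that span's farthest reach from its median; such a margin covers the move from one level to the other and says nothing of the error left at the second. Applied to this step, the rule turns -46.9 kcal/mol into -54.5 kcal/mol (less 7.6 kcal/mol), against -56.7 kcal/mol at ωB97M-V/def2-TZVP, a gap of 2.2 kcal/mol, outside the margin.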